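Student: How high is the barrier for opening this three-membered peroxide ring, and what does its transition state look like?

Tutor: Let us begin where a forecaster began who saw only the drawn structures. On seeing the ring, the forecaster thought that the motion would be a mixture of stretching and twisting. Here is what the drawing gives. The reactant `C[C:7]1(C/C=C\N)[O:8][O:9]1` holds a ring of three atoms, C7, O8 and O9. C7 also carries a methyl group and a chain that ends, past one methylene group, in a carbon-carbon double bond bearing an amino group. In the product `C/[C:7](C/C=C\N)=[O+:8]/[O-:9]` the ring is open. C7-O9 breaks. The oxygen-oxygen bond stays, O8 is drawn with a positive formal charge and O9 with a negative one.

Now the reasoning toward the guesses. The forecaster reasoned that the open form would lie above the ring in energy. It thought that the methyl group would give the carbon centre only weak support. The forecaster argued that the amino-substituted double bond should help little, since the methylene group would keep it from conjugating with C7. The forecaster concluded that the transition state should look like the open form, with the breaking bond already stretched well beyond its ring value. For the height, the forecaster reasoned that a strong carbon-oxygen bond would be given up for a weakly supported charge-separated product, and it thought that the alkyl groups would trim the cost somewhat.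

Then the calculation. On geometry, it gives C7-O9 measuring 1.40 Å at the reactant end of the path and C7-O9 measuring 2.03 Å at the transition state. A word on definitions: bond orders are Wiberg bond orders in the IAO basis and charges are IAO charges, at B3LYP-D3(BJ)/def2-SVP. At the saddle point the calculation finds a bond order of 0.32 for C7-O9 at the transition state and a bond order of 1.31 for C7-O8. On the breaking bond, C7-O9 has covered 83% of the way to its product bond order. For the terminal oxygen the calculation gives a charge of -0.25 e on O9 at the reactant end of the path and then a charge of -0.46 e on O9 at the transition state. As for the course of the path, the path runs in one stage.

Now your question about the height. The convention comes before the number: barriers are counted from the minimum at the reactant end of the path; unless something else is named they are given in electronic energy, in the gas phase, at M06-2X/def2-TZVP//B3LYP-D3(BJ)/def2-SVP. The calculation gives a 44.6 kcal/mol barrier in electronic energy above the minimum at the reactant end of the path at M06-2X/def2-TZVP//B3LYP-D3(BJ)/def2-SVP in the gas phase. For the two ends it gives a reaction energy of 19.7 kcal/mol in electronic energy between the minima at the two ends of the path at M06-2X/def2-TZVP//B3LYP-D3(BJ)/def2-SVP in the gas phase.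

That leaves the verdicts, item by item. On the position of the saddle point: the blind forecast that the transition state would be late holds: the saddle point is late. On the length of the breaking bond: the blind forecast of 2.05 Å for C7-O9 at the transition state came out 0.02 Å too long, which counts as a hit. On the barrier: the blind forecast of 33.0 kcal/mol for the barrier in electronic energy above the minimum at the reactant end of the path at M06-2X/def2-TZVP//B3LYP-D3(BJ)/def2-SVP in the gas phase came out 11.6 kcal/mol too low.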